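`C[N+:7]([C-:5](C1OCCO1)[CH:4]=[CH2:2])=[CH2:8]>>C[N:7]1[C:5](C2OCCO2)=[CH:4][CH2:2][CH2:8]1`

`C[Si](C)(C)[C-:5]([CH:4]=[CH2:2])[N+:7](C)=[CH2:8]>>C[Si](C)(C)[C:5]1=[CH:4][CH2:2][CH2:8][N:7]1C`

As drawn, from left to right, either reaction is a 1,5-electrocyclisation of a C-vinyl azomethine ylide.

The one change between the two structures is the group on C5: the 1,3-dioxolan-2-yl member carries a 1,3-dioxolan-2-yl ring there, joined through its carbon between the two oxygens, and the trimethylsilyl member carries a trimethylsilyl group, joined through silicon. Everything else in the drawings is the same. Each starting molecule is an open chain of five atoms, C2, C4, C5, N7 and C8, with a methyl group on N7. N7 carries the formal plus charge and a double bond to the methylene end C8, C5 carries the formal minus charge, and C4 and C2 make up the vinyl group on C5. In both reactions the two ends of the chain meet: C8-C2 forms. No bond breaks as drawn. N7-C8 drops to a single bond, C4-C2 drops to a single bond, and C5-C4 rises to a double bond. The changed group stands on C5, the middle atom of the chain, two bonds from C2 on one side and two bonds from C8 on the other. C5 takes on no new partner. Each product is a neutral five-membered ring holding one nitrogen, with a methyl group on that nitrogen and the changed group on a carbon of the ring double bond.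

Electronic energy and the gas phase hold for every barrier here; both members' barriers are counted from the reactant at its lowest located minimum; the energies at both levels rest on the geometries optimised at B3LYP-D3(BJ)/def2-SVP; which barrier is the lower is said only for gaps over 1.0 kcal/mol. At B3LYP/def2-SVP, the 1,3-dioxolan-2-yl member has a barrier of 10.8 kcal/mol and the trimethylsilyl member one of 9.2 kcal/mol: the two lie 1.6 kcal/mol apart, and the trimethylsilyl member has the lower barrier. The barriers at B3LYP-D3(BJ)/def2-SVP are 9.9 kcal/mol for the 1,3-dioxolan-2-yl member and 9.2 kcal/mol for the trimethylsilyl member, a gap of 0.7 kcal/mol: too close to call. Set against B3LYP/def2-SVP, B3LYP-D3(BJ)/def2-SVP moves the 1,3-dioxolan-2-yl member's barrier by -0.9 kcal/mol and the trimethylsilyl member's by 0.0 kcal/mol; with its sign, as the trimethylsilyl member's barrier less the 1,3-dioxolan-2-yl member's, the gap reads -1.6 kcal/mol and then -0.7 kcal/mol: a move of 0.9 kcal/mol. Over 123 counted pairs, made of 79 reactions of this class, the sizes of the moves have these medians: 0.2 kcal/mol for a barrier, 0.1 kcal/mol for a gap; for eight of ten gaps the move is 0.6 kcal/mol or less; 65 of the pairs have a gap that is called at B3LYP/def2-SVP: at B3LYP-D3(BJ)/def2-SVP the order is kept in 59 of these, turned round in none and too close to call in 6; the count holds this pair too. Should a further pair of this class come up, the gap at B3LYP/def2-SVP carries over to B3LYP-D3(BJ)/def2-SVP as it is, within 0.6 kcal/mol in eight cases of ten; the barriers themselves move at least twice as far: 0.2 kcal/mol in the median against 0.1 kcal/mol; none of these numbers says how accurate either level is. The gap of this pair moves by 0.9 kcal/mol, which lies beyond the 0.6 kcal/mol of eight in ten; the pair's order, called at B3LYP/def2-SVP, comes too close to call at B3LYP-D3(BJ)/def2-SVP.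

How often such an estimate holds was counted on some computed cases of the class; for further cases it may hold less often.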